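`Clc1ccc([C:6]#[N+:5][S-:2])cc1.Br[C:4]#[CH:3]`

Look for C6-C3 and S2-C4 in `Clc1ccc([C:6]#[N+:5][S-:2])cc1.Br[C:4]#[CH:3]>>Clc1ccc(-[c:6]2[n:5][s:2][c:4](Br)[cH:3]2)cc1`: those are the two bonds you have to make. The step drawn here, read from left to right, is a 1,3-dipolar cycloaddition of a nitrile sulfide to an alkyne.

And what do you have to break? Nothing outright: C6-N5 and C3-C4 are drawn triple on the left, and neither stays triple on the right. What are you starting from? On one side stands the nitrile sulfide, an aryl compound in which N5 bears a formal plus charge and S2 a formal minus charge. On the other side stands bromoacetylene, a terminal alkyne. Notice that both triple bonds sit at the atoms that take up the new bonds: C6 belongs to C6-N5, while C3 and C4 are the two ends of C3-C4.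

What do you get? One neutral molecule, holding a five-membered ring of one sulfur, one nitrogen and three carbons. Every atom of the two reactants is present in it, and nothing is lost. The formal charges on N5 and S2 are gone from the drawing. What sits at the reacting atoms? C6 carries the para-chlorophenyl group and meets C3, which carries the hydrogen; S2 carries no further substituent and meets C4, which carries the bromine.

Energies, geometries and harmonic frequencies alike come from B3LYP-D3(BJ)/def2-SVP, gas phase; both reaction energies are differences between the separate, relaxed molecules of the two sides, product side less reactant side; throughout this class two molecules become one. In electronic energy the reaction energy is -84.6 kcal/mol, with zero-point energy -80.7 kcal/mol: this step's correction comes to +3.9 kcal/mol. Every vibration keeps some energy even at absolute zero, its zero-point energy; two molecules end as one, so free motion has turned into further vibrations, and the product side holds more zero-point energy. Over 22,029 computed steps of every class in which two molecules become one (up to 28 non-hydrogen atoms), the median of the corrections is +4.5 kcal/mol and four in five fall between +3.4 kcal/mol and +5.6 kcal/mol; so a step of no known class is estimated by its electronic reaction energy plus 4.5 kcal/mol, with 1.1 kcal/mol as the margin. That count is mostly of cycloadditions, though, and a whole class of any kind can lie outside its margin. +4.1 kcal/mol is the median correction of 396 counted steps of this one class; four in five of them lie from +3.6 kcal/mol to +4.8 kcal/mol; this step lies inside that range. To estimate the reaction energy with zero-point energy of a further step of this class, add 4.1 kcal/mol to its electronic reaction energy and allow 0.7 kcal/mol (how far that range reaches from its median); neither margin says how accurate a reaction energy is at this level: each measures the spread of the correction. The coarser rule, worked on this step, gives -80.1 kcal/mol where the calculation has -80.7 kcal/mol: 0.6 kcal/mol apart, inside the coarser rule's margin of 1.1 kcal/mol. With the class's median instead, -84.6 kcal/mol plus 4.1 kcal/mol makes -80.5 kcal/mol, 0.2 kcal/mol away from the computed -80.7 kcal/mol, inside the class's margin of 0.7 kcal/mol; the nearer estimate is the class's.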